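`c1ccc([C:3]#[N+:7][N-:4][CH:8]=[CH2:5])cc1`

The phenyl group sits on C3, and it is the one group other than hydrogen on the chain that reacts. Next to C3 stands N7, and next to N7 stands N4; neither nitrogen bears any group of its own. N4 carries the vinyl group through C8, which has one hydrogen, and C5, the methylene end of that vinyl group, has two hydrogens.

The step as drawn is `c1ccc([C:3]#[N+:7][N-:4][CH:8]=[CH2:5])cc1>>c1ccc([C:3]2=[N:7][N:4]=[CH:8][CH2:5]2)cc1`.

As drawn, from left to right, this step is a 1,5-electrocyclisation of an N-vinyl nitrile imine.

In the reactant, C3, N7, N4, C8 and C5 make up an open chain, with the phenyl-bearing carbon at one terminus and the methylene carbon at the other. As drawn, C3 and N7 are joined by a triple bond, N7 and N4 by a single bond, N4 and C8 by a single bond, and C8 and C5 by a double bond. Formal charges stand on the two nitrogens: plus on N7, minus on N4.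

One bond forms in this step: C3-C5 is the new bond, and it joins the two termini of the chain. The product is a five-membered ring. Its ring atoms are C3, N7, N4, C8 and C5, in that sequence. No bond breaks in the drawn structures, and the remaining changes are changes of bond type. C8-C5 drops to a single bond. N4-C8 rises to a double bond. C3-N7 is a triple bond in the reactant and a double bond in the product. N4-N7 is drawn as a single bond on both sides.

Both nitrogens are drawn neutral in the product, and the formal charges of the reactant are gone. No hydrogen changes its place. The phenyl group stays on C3 and is drawn unchanged, so that C3 in the product has the phenyl group, N7 and C5 as its neighbours. C5 keeps its two hydrogens and now stands in the ring between C3 and C8. C8 keeps its one hydrogen and stands between C5 and N4.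

At B3LYP-D3(BJ)/def2-SVP in the gas phase: electronic energies, counted from the minimum at the reactant end of the path; a bond's progress is the share made of its change in Wiberg bond order between the path's two ends.

The barrier comes to 17.6 kcal/mol, the reaction energy to -37.8 kcal/mol.

At the saddle point C3-C5 measures 2.39 Å (bond order 0.33).

There the forming bond has come 28% of its way; in its class, 104 steps computed alike, the median is 26% and eight of ten lie between 25% and 28%: this step lies at the upper edge of that span, within a point of its end.

Up to a reaction energy of -39.9 kcal/mol, their median, these steps make up the more downhill half, with saddle points at a median of 26%; the other half at 27%: within a point of each other: in this class the two halves do not part; this step is of the less downhill half.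

Three classes, computed alike and ordered by their median reaction energies, each with that median and, behind it, the median of how far the bonds have come at its saddle points: this step's own class, 104 steps: -39.9 kcal/mol, 26%; 450 steps of the kind a 1,3-dipolar cycloaddition of a sulfine (a thiocarbonyl oxide) to an alkene: -32.0 kcal/mol, 37%; 256 steps of the kind a loss of dinitrogen from a 2,5-disubstituted tetrazole to a nitrile imine: +19.1 kcal/mol, 68%.

On a next step of this step's class allow for 2 points to either side of the class's median: eight of ten or more of its steps lie within that. On the same geometries the more reliable ωB97M-V/def2-TZVP gives this step a reaction energy of -49.7 kcal/mol. ωB97M-V/def2-TZVP also gives this step a barrier of 13.5 kcal/mol, though there it is not clearly the better level. At ωB97M-V/def2-TZVP the median reaction energy for this step's class would be about -51 kcal/mol in place of -39.9 kcal/mol. At ωB97M-V/def2-TZVP the median reaction energy for the 1,3-dipolar cycloaddition of a sulfine to an alkene would be about -28 kcal/mol in place of -32.0 kcal/mol.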